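Look at what has to be made in `CC(C)/[CH:9]=[S+:2]/[O-:4].C[C:7](C)=[CH:3]CC#N>>CC(C)[C@@H:9]1[S:2][O:4][C:7](C)(C)[C@H:3]1CC#N`: C9-C3 is a new bond, and O4-C7 is a new bond. Does anything break outright? Nothing does, as drawn: every atom that starts joined to a neighbour stays joined to it. C9-S2 drops to a single bond, and C3-C7 drops to a single bond. S2-O4 is drawn single on both sides.

Now take the two reactants one at a time. In `CC(C)/[CH:9]=[S+:2]/[O-:4]` you have a chain of three atoms, C9, S2 and O4. C9 carries an isopropyl group and one hydrogen and is doubly bonded to S2. S2 carries a formal plus charge, and O4, at the end of the chain, carries a formal minus charge. In `C[C:7](C)=[CH:3]CC#N` the double bond runs between C7 and C3. C7 carries two methyl groups. C3 carries one hydrogen and a methylene group, and that methylene carries the cyano group.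

Which end of the three-atom chain goes to which carbon? As drawn, C9 joins C3, the carbon with the hydrogen, and O4 joins C7, the carbon with the two methyl groups. What do you get? The product `CC(C)[C@@H:9]1[S:2][O:4][C:7](C)(C)[C@H:3]1CC#N` holds a five-membered ring, with C9, S2, O4, C7 and C3 in that order around it and no formal charges. C7 bears O4 and both methyl groups, C9 bears S2 and the isopropyl group, and C3 bears the methylene with its cyano group. Two stereocentres, C9 and C3, are drawn with a defined configuration.

Both new bonds belong to the same step. And the path between the two ends? At the saddle point the reacting atoms form a ring of five atoms, and the shape is exo. How high is that saddle point?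

Each number in a solvent rests on single points at the gas-phase geometries, in electronic energy at B3LYP-D3(BJ)/def2-SVP, and is set against the gas phase; the barrier is counted from the complex of the two partners; up to 0.5 kcal/mol counts as about the same. The calculation finds a barrier of 18.3 kcal/mol in the gas phase. The conductor-like model lowers the barrier by 2.6 kcal/mol in acetonitrile and lowers it by 1.3 kcal/mol in toluene. SMD lowers the barrier by 2.5 kcal/mol in acetonitrile and lowers it by 0.7 kcal/mol in toluene. For toluene SMD leaves the barrier 0.6 kcal/mol above the conductor-like model's, the larger of the two gaps between the models. By charge is meant the IAO charge. The labelled atoms are C9, S2 and O4 of the three-atom chain and C7 and C3 of the alkene: C9-C3 and O4-C7 are new bonds, while C9-S2 and C3-C7 each drops to a single bond, and S2-O4 is drawn single on both sides. At the transition state the labelled atoms bear 0.31 e less charge, signs aside, than at the reactant end of the path. In every 100 steps computed alike whose labelled atoms bear over 0.10 e less charge, signs aside, at the transition state, acetonitrile in the conductor-like model lowers the barrier in 31, raises it in 34 and leaves it about the same in 35: this step belongs to the 31 with the lower barrier; in SMD acetonitrile lowers this step's barrier.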